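Which bonds change when this molecule reacts, `C1CC1[C@H]1C[C@H:3]2[CH:5]=[N:7][C@@H:6]1[N:9]=[N:1]2>>C1CC1[C@H]1C[CH:3]=[CH:5][N:7]=[CH:6]1.[N:1]#[N:9]`, and what barrier does the step have?

As drawn, from left to right, this step is a retro-Diels-Alder loss of dinitrogen from the bicyclic adduct of an azine and an alkene.

Two bonds have to break, C3-N1 and N9-C6, and four others change their order, while no pair of atoms that stands unbonded in the reactant ends up bonded. To place these bonds, start with the reactant, `[CH:5]1=[N:7][C@@H:6]2[N:9]=[N:1][C@H:3]1C[C@@H]2C1CC1`. It is a bicycle with two bridgehead carbons, C3 and C6, each bearing one hydrogen, and three bridges of two atoms each link them. One bridge is N1 and N9, joined by a double bond, with N1 on C3 and N9 on C6. The second bridge is C5 and N7, also joined by a double bond, with C5 on C3 and N7 on C6. C5 bears one hydrogen, and none of the three nitrogens bears any. The third bridge is all carbon: a methylene group on C3, and on C6 a ring carbon that carries a cyclopropyl group. Any two bridges form a six-membered ring with the two bridgeheads. The cyclopropyl group stands one atom away from C6, and none of its bonds is among those that change. The methylene carbon and the carbon that carries the cyclopropyl group keep all their bonds as well.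

With C3-N1 and N9-C6 broken, N1-N9 rises to a triple bond, and the two nitrogens leave as dinitrogen, `N#N`. The other product is a six-membered ring with a single nitrogen, `[CH:3]1=[CH:5][N:7]=[CH:6][C@@H](C2CC2)C1`. In it, C3-C5 rises to a double bond, C6-N7 rises to a double bond, and N7-C5 drops to a single bond. The chain C3, C5, N7, C6 now runs double, single, double, with one hydrogen on each of its three carbons and none on N7.

Counted from the reactant at its lowest located minimum; in this class one molecule passes through the saddle point; all at B3LYP-D3(BJ)/def2-SVP, geometries and harmonic frequencies too, as an ideal gas at 298.15 K and 1 atm. The Gibbs free energy of activation is the electronic barrier plus the changes in zero-point energy and thermal enthalpy, plus the entropy term, which is minus the temperature times the change in entropy. A correction of -2.3 kcal/mol leads from 7.9 kcal/mol in electronic energy to 5.6 kcal/mol in free energy. By itself the entropy term is -0.6 kcal/mol: on one molecule's way to the saddle point, translation and nearly all rotation stay as they were. In the 214 reactions counted for this class the median correction is -2.2 kcal/mol, four in five from -2.4 kcal/mol to -1.9 kcal/mol; here it lies inside that range. Among these reactions a correction of -2.2 kcal/mol brought the electronic barrier to the one in free energy, within a margin of 0.3 kcal/mol, in at least four cases in five. What the median correction gives here, 5.7 kcal/mol, misses the computed 5.6 kcal/mol by 0.1 kcal/mol: inside the margin.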